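`CC(C)CCC[S@H+:8][SiH2-:6]`

B: What does it cost to carry H8 from sulfur over to silicon?

A: Begin with the drawing: `CC(C)CCC[S@H+:8][SiH2-:6]>>CC(C)CCC[S:8][SiH3:6]`

B: Name it for me, then read the two sides.

A: As drawn, from left to right, this step is a shift of a hydrogen from sulfur to silicon in the Lewis adduct of a silylene with a single thiol molecule, the second half of the insertion into the S-H bond, computed in the gas phase.

A: On the left, S8 bears a positive formal charge and has three neighbours: a methylene end of the branched alkyl chain, Si6 and H8. Si6 bears a negative formal charge and carries two hydrogens of its own. On the right, both formal charges are gone, S8 has two neighbours, and Si6 carries three hydrogens.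

B: Which bonds have to change?

A: Si6-H8 forms and S8-H8 breaks. Si6-S8 is drawn single on both sides, and the alkyl chain stands on S8 away from the reacting hydrogen's new home.

B: Both ends of the moving hydrogen are already joined to each other, then. Where does H8 stand at the saddle point, and how is it shared between the two atoms?

A: Take the distances. The path opens with an S8-H8 distance of 1.35 Å at the reactant end of the path. The optimised saddle point has lengths of 1.66 Å for Si6-H8 and 1.62 Å for S8-H8 at the transition state, and the path closes with an Si6-H8 distance of 1.49 Å at the product end of the path.

B: And the bonding at that point?

A: The bond orders are of Wiberg's kind, in the IAO basis and the charges are IAO charges, at B3LYP-D3(BJ)/def2-SVP. The calculation has a bond order of 0.53 for Si6-H8 at the transition state and a bond order of 0.45 for S8-H8, beside a bond order of 0.80 for Si6-S8. In terms of progress, Si6-H8 has covered 57% of the way to its product bond order, and S8-H8 has covered 56% of the way to its product bond order. At the transition state, Si6-H8 and S8-H8 are about equally far along.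

B: Where does that put the saddle point along the path, and what is the path's shape?

A: Here the saddle point is central, and the path runs in one stage.

B: The drawing puts a plus on sulfur and a minus on silicon. What becomes of that pair of charges?

A: For silicon, the calculation has a charge of -0.08 e on Si6 at the reactant end of the path and a charge of 0.16 e on Si6 at the transition state. For sulfur, it has a charge of 0.21 e on S8 at the reactant end of the path and a charge of -0.03 e on S8 at the transition state.

B: Back to my opening question, then. How high is the climb?

A: Here the level is ωB97M-V/def2-TZVP//B3LYP-D3(BJ)/def2-SVP in the gas phase, energies are told in electronic energy and a barrier is measured from the reactant at its lowest located minimum, save where something else is named. Carrying H8 across costs a barrier of 19.6 kcal/mol at ωB97M-V/def2-TZVP//B3LYP-D3(BJ)/def2-SVP in the gas phase, in electronic energy, above the reactant at its lowest located minimum.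

B: And where does the step end?

A: The step closes with a -44.3 kcal/mol reaction energy at ωB97M-V/def2-TZVP//B3LYP-D3(BJ)/def2-SVP in the gas phase, in electronic energy, between the reactant and the product, each at its lowest located minimum.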